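`CC(C)(C)O[C@@H:6]([O:9][CH:3]=[CH2:8])[CH:7]=[CH2:2]`

At the transition state the reacting atoms form a ring of six atoms, a boat, and that ring runs C8, C3, O9, C6, C7, C2 in the reaction `CC(C)(C)O[C@@H:6]([O:9][CH:3]=[CH2:8])[CH:7]=[CH2:2]>>CC(C)(C)O/[CH:6]=[CH:7]/[CH2:2][CH2:8][CH:3]=[O:9]`. Take the starting material. C6 is the busy carbon: it carries one hydrogen, a tert-butoxy group, the oxygen O9 and a vinyl group made of C7 and C2. O9 links C6 to another vinyl group, made of C3 and C8. With two oxygens on it, C6 is an acetal carbon, and it is also the stereocentre of the molecule. Counting along the chain from one vinyl end to the other gives C8, C3, O9, C6, C7, C2: six atoms in a row, with a double bond at each end. That is the layout of an allyl vinyl ether, and the step is a Claisen rearrangement.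

C8 and C2 are both methylene ends, and C8-C2 forms between them. O9-C6 breaks. One carbon-carbon bond is made and one carbon-oxygen bond is lost. On the oxygen side, C3-O9 rises to a double bond and C8-C3 drops to a single bond, so the vinyl ether end becomes an aldehyde with C3 as its carbonyl carbon. On the other side, C6-C7 rises to a double bond and C7-C2 drops to a single bond. The tert-butoxy group stays on C6, so the product is an enol ether, drawn trans across C6-C7 and tied through the methylene carbons C2 and C8 to the aldehyde. C6 is an alkene carbon in the product, so the stereocentre of the starting material is gone.

How high is the barrier for this shift of bonds? Energies are electronic, at B3LYP-D3(BJ)/def2-SVP; the barrier is counted from the minimum at the reactant end of the path; each number in a solvent rests on single points at the gas-phase geometries and is set against the gas phase; 0.5 kcal/mol or less counts as about the same. The calculation gives the rearrangement a barrier of 22.5 kcal/mol in the gas phase. In the conductor-like model acetonitrile lowers the barrier by 0.9 kcal/mol and toluene lowers it by 0.4 kcal/mol: the second counts as about the same as in the gas phase. In SMD acetonitrile lowers the barrier by 1.0 kcal/mol and toluene lowers it by 0.7 kcal/mol. Which of the two continuum models is used, the conductor-like one or SMD, moves the barrier by no more than 0.5 kcal/mol for either solvent. The charges are IAO charges. The labelled atoms are C2, C3, C6, C7, C8 and O9 as drawn, and at them C8-C2 forms, O9-C6 breaks, C3-O9 rises to a double bond, C6-C7 rises to a double bond, C8-C3 drops to a single bond and C7-C2 drops to a single bond. The labelled atoms bear 0.15 e more charge, whatever its sign, at the transition state than at the reactant end of the path. In every 100 steps computed alike whose labelled atoms bear over 0.10 e more charge, signs aside, at the transition state, acetonitrile in the conductor-like model lowers the barrier in 64, raises it in 16 and leaves it about the same in 20: this step belongs to the 64 with the lower barrier; in SMD acetonitrile lowers this step's barrier. With the geometries unchanged, a better level, ωB97M-V/def2-TZVP, gives this step a gas-phase barrier of 30.9 kcal/mol.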